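What does this azide on a chlorinated pyridine do when it reacts, and how high is the barrier for it?

Let us begin with the groups on the drawing: `Clc1cc[n:2][c:7]([N:3]=[N+:8]=[N-:4])c1>>Clc1cc[n:2]2[n:4][n:8][n:3][c:7]2c1`. As drawn, from left to right, this step is an azide-tetrazole ring closure.

The reactant, `[N-:4]=[N+:8]=[N:3][c:7]1cc(Cl)cc[n:2]1`, is a pyridine ring with two substituents, an azide group and a chlorine atom. The azide group is a chain of three nitrogens. N3 is bonded to the ring carbon C7, N8 stands in the middle of the chain with a formal positive charge, and N4 at the end of the chain bears a formal negative charge. C7 is the ring carbon directly beside the ring nitrogen N2, and N2 carries no substituent in the drawing. The azide group therefore sits right next to the ring nitrogen. The chlorine atom stands on the ring carbon across the ring from N2, with one ring carbon between it and C7, and it stays on that carbon on both sides of the arrow.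

Now the bonds. N2-N4 forms, joining the ring nitrogen to the end of the azide chain. It is the one new bond in the drawing, and no bond breaks. C7-N3 gains double-bond character. N8-N4, drawn as a double bond in the azide, is a bond of the new ring in the product. That product, `Clc1cc[n:2]2[n:4][n:8][n:3][c:7]2c1`, holds a new five-membered ring of N2, N4, N8, N3 and C7, with four nitrogens and one carbon, fused to the six-membered ring. N2 now bears N4 as a third neighbour, and the formal charges of the azide are gone from the drawing.

Electronic energies in the gas phase, barriers from the reactant at its lowest located minimum; both levels on geometries from B3LYP-D3(BJ)/def2-SVP.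

From B3LYP-D3(BJ)/def2-SVP to B3LYP-D3(BJ)/def2-TZVP this step's barrier goes from 21.0 kcal/mol to 20.9 kcal/mol: by -0.1 kcal/mol.

In its class, 355 steps computed alike, the same change comes to -0.1 kcal/mol in the median and to between -0.5 kcal/mol and +0.7 kcal/mol in eight of ten: this step lies inside that span.

The class's median move, -0.1 kcal/mol, is small: what counts on a next step of this class computed alike is the allowance: the barrier at B3LYP-D3(BJ)/def2-SVP with the median added came within 0.8 kcal/mol of the barrier at B3LYP-D3(BJ)/def2-TZVP in eight of ten or more of these steps.

For this step the sum is 20.9 kcal/mol and the barrier at B3LYP-D3(BJ)/def2-TZVP 20.9 kcal/mol: 0.0 kcal/mol apart, within the allowance.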